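`C=C/[CH:9]=[N+:4](/C)[CH2-:8].C/[CH:7]=[CH:6]\CC#N`

What does one group on C6, a carbon that gains a bond in this step, do to the ring closure? Let us put the reaction on the board: `C=C/[CH:9]=[N+:4](/C)[CH2-:8].C/[CH:7]=[CH:6]\CC#N>>C=C[C@@H:9]1[N:4](C)[CH2:8][C@@H:6](CC#N)[C@H:7]1C`. We have the dipole `C=C/[CH:9]=[N+:4](\[CH2-:8])C` and the alkene `C/[CH:7]=[CH:6]\CC#N`, with a cyanomethyl group on C6 and a methyl group on C7. C8-C6 and C9-C7 form in the same step, and a ring of five atoms closes. C9-N4 and C7-C6 each drop to a single bond.

Now we rub out the group on C6 and write in trifluoromethoxy: `C/[CH:7]=[CH:6]\OC(F)(F)F`. The dipole stays, and the methyl group on C7 stays. The change sits directly on a reacting atom: in one member C6 carries a carbon of the side chain, in the other an oxygen. So we have three questions on the board. How high is each barrier? How far has each new bond come at the transition state? What charge sits on C6 and on C7?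

We take the barrier to begin with, and unless the sentence names something else, read every energy as electronic energy at ωB97M-V/def2-TZVP on geometries from B3LYP-D3(BJ)/def2-SVP in the gas phase and every barrier as measured from the separated molecules. The members are compared by their endo transition states, and the exo ones are left out. In the calculation, going from the trifluoromethoxy member to the cyanomethyl member lowers the barrier in electronic energy above the separated molecules at ωB97M-V/def2-TZVP//B3LYP-D3(BJ)/def2-SVP in the gas phase by 1.6 kcal/mol, from 3.1 kcal/mol to 1.5 kcal/mol.

Now the transition states, where charges are IAO charges and bond orders are Wiberg bond orders in the IAO basis, at B3LYP-D3(BJ)/def2-SVP. Where on the path do they stand? The transition state is early in both members. We look at C8-C6, the new bond on the carbon that holds the group, and set it beside C9-C7. Which of the two has come further? At the transition state of the cyanomethyl member, C8-C6 and C9-C7 are about equally far along. How evenly do the two bonds change? The cyanomethyl member shows a synchronicity of 0.92 at the transition state of the cyanomethyl member, and the trifluoromethoxy member shows a synchronicity of 0.87 at the transition state of the trifluoromethoxy member. The two members are about the same in the mean share of their change in bond order that the two forming bonds have made, the charge on C9 and the charge on C8, all at the transition state.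

What charge sits on the carbon that holds the group? The charge on C6 at the transition state of the trifluoromethoxy member, -0.01 e, is more positive than that at the transition state of the cyanomethyl member, -0.18 e. And on its neighbour in the alkene? The charge on C7 at the transition state of the trifluoromethoxy member, -0.18 e, is more negative than that at the transition state of the cyanomethyl member, -0.15 e.

Where does the step end? As computed, the reaction energy in electronic energy between the separate, relaxed molecules of the two sides at ωB97M-V/def2-TZVP//B3LYP-D3(BJ)/def2-SVP in the gas phase for the trifluoromethoxy member, -70.0 kcal/mol, and that for the cyanomethyl member, -70.0 kcal/mol, are about the same.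

Back at the barrier, the calculation also finds that the barrier in electronic energy above the separated molecules at B3LYP-D3(BJ)/def2-SVP in the gas phase for the cyanomethyl member, -1.6 kcal/mol, is lower than that for the trifluoromethoxy member, 0.2 kcal/mol.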